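`CCC(=O)[C:5]1=[CH:3][CH2:9][C:6](=[O:4])[C@H:8]1C`

The bonds to be broken are C9-C6 and C8-C6, the two that hold the carbonyl carbon C6 in the ring, and no bond is drawn between atoms that were apart in the reactant: `CCC(=O)[C:5]1=[CH:3][CH2:9][C:6](=[O:4])[C@H:8]1C>>CCC(=O)/[C:5]([CH:3]=[CH2:9])=[CH:8]/C.[C-:6]#[O+:4]`. The step drawn here, read from left to right, is a cheletropic loss of carbon monoxide from a cyclic ketone to a diene. The reactant is a five-membered cyclic ketone with one double bond in the ring and a second ketone group outside it. The ring carbonyl group consists of C6 and O4. The right-hand side holds two molecules: an open-chain ketone and carbon monoxide, the latter made up of C6 and O4 alone. In the open-chain ketone, C9-C3 rises to a double bond and C5-C8 rises to a double bond, whereas C3-C5, the ring double bond of the reactant, drops to a single bond. The atoms C9, C3, C5 and C8 make up the diene. C6-O4 rises to the triple bond of carbon monoxide, drawn with a formal negative charge on C6 and a formal positive charge on O4. C9 is a methylene group in the reactant and the terminal methylene of the diene. The propanoyl group sits on C5, an inner carbon of the diene. A methyl group sits on C8, which is a stereocentre in the reactant and an alkene carbon in the product, where the methyl group stands trans to the propanoyl group as drawn. Energies, geometries and harmonic frequencies alike come from B3LYP-D3(BJ)/def2-SVP, gas phase; both reaction energies are taken between the separate, relaxed molecules of the two sides, the reactant side's energy being taken off the product side's; throughout this class one molecule becomes two. The correction of this step is -4.3 kcal/mol: its reaction energy is 32.4 kcal/mol in electronic energy and 28.1 kcal/mol with zero-point energy. Zero-point energy is what vibrations hold even at absolute zero; two molecules made from one have fewer vibrations together than the one had. Whatever the class, over 8,144 computed steps in which one molecule becomes two, the largest with 24 non-hydrogen atoms, -3.8 kcal/mol is the median correction, and from -5.0 kcal/mol to -2.4 kcal/mol lie four in five; a step of an unknown class can go by this: take 3.8 kcal/mol off its electronic reaction energy, give or take 1.4 kcal/mol. -4.1 kcal/mol is the median correction of 454 counted steps of this one class; four in five of them lie from -4.3 kcal/mol to -3.8 kcal/mol; this step lies at the lower end of that range. To estimate the reaction energy with zero-point energy of a further step of this class, take 4.1 kcal/mol off its electronic reaction energy and allow 0.3 kcal/mol, that range's farthest reach from its median; the margins told here describe the correction's spread, not the reaction energy's accuracy. On this step the coarser rule gives 28.6 kcal/mol against 28.1 kcal/mol computed: 0.5 kcal/mol apart, inside the coarser rule's margin of 1.4 kcal/mol. By the class's rule the estimate is 32.4 kcal/mol less 4.1 kcal/mol, or 28.3 kcal/mol: a gap of 0.2 kcal/mol to the computed 28.1 kcal/mol, inside that rule's margin of 0.3 kcal/mol; of the two the class's rule lands nearer. This step's electronic reaction energy is better taken from ωB97M-V/def2-TZVP, which on the same geometries gives +27.3 kcal/mol.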